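Begin at the reactant end of the path, before any bond has started to change. The step as drawn is `CCOC(=O)[C@H:5]1[CH2:2][CH:9]=[N:4]1>>CCOC(=O)/[CH:5]=[N:4]\[CH:9]=[CH2:2]`. As drawn, from left to right, this step is a four-electron ring opening of a 1-azetine.

Let us read the left-hand structure atom by atom, and you keep the labels beside you. What do you see? You see a four-membered ring of one nitrogen and three carbons, with an ethyl ester attached to it. Which atoms make up that ring? Go round it from C5 to C2, on to C9, on to N4, and back to C5. Every one of these atoms stands in a bond that changes.

What does each of them carry? C5 is the substituted ring carbon: it bears the ester group, attached through the carbonyl carbon, and one hydrogen, and it is drawn as a stereocentre. Its ring neighbours are C2 and N4. C2 is a methylene carbon with two hydrogens, bonded to C5 and to C9. C9 bears one hydrogen and is joined to N4 by the double bond of the ring. N4 carries no hydrogen and no substituent, and its neighbours are C9 and C5.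

Now look at the right-hand structure. The ring is gone, and an open chain runs from the methylene end at C2 through C9 and N4 to C5. What has happened to the bonds? C2-C5 breaks, and it is the one bond that breaks. No bond forms between atoms that were apart. C2-C9 rises to a double bond. N4-C5 rises to a double bond. C9-N4 drops to a single bond.

And what do the atoms carry at this end? C5 still bears the ester group and its one hydrogen, and as a doubly bonded carbon it is a stereocentre no longer. C2 still has its two hydrogens. C9 still has its one hydrogen, and it stands between C2 and N4. N4 still bears nothing beyond its two chain neighbours, C9 and C5. The whole change lies in the ring bonds, and the ester group comes through intact.

Counted from the minimum at the reactant end of the path, the energies are electronic, at B3LYP-D3(BJ)/def2-SVP in the gas phase; how far a bond has come is measured by the share made of its change in Wiberg bond order from end to end of the path. 31.2 kcal/mol up to the saddle point, -3.8 kcal/mol from end to end of the path. The saddle point has C2-C5 at 2.13 Å (bond order 0.54). The 284 steps of its class, computed alike, have a median of 46% for how far the breaking bond has come at the saddle point, and eight of ten lie between 44% and 50%; here it is 47%: this step lies inside that span. These steps split at their median reaction energy, -6.2 kcal/mol: the more downhill half has its saddle points at a median of 45%, the other half at 47%: in this class the bonds have come less far at the saddle points of the more downhill steps; this step is of the less downhill half. Three classes computed alike, in the order of their median reaction energies, each with that median and with the median of how far the bonds have come at its saddle points: 57 steps of the kind a 1,3-dipolar cycloaddition of an azomethine imine to an alkyne: -58.7 kcal/mol, 24%; 37 steps of the kind a transfer of two hydrogens from formic acid to an imine, drawn as one step: -17.3 kcal/mol, 50%; this step's own class, 284 steps: -6.2 kcal/mol, 46%. In this step's class the bonds have come within 4 points of the class's median in eight of ten or more of the steps: so much to allow for on a next step of the class; less far the more downhill that next step is.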